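Start with the drawing, `CC(=O)c1ccc([C:4]#[CH:7])cc1.C[S:2][OH:3]>>CC(=O)c1ccc([C:4](=[CH2:7])[S@@:2](C)=[O:3])cc1`: C4 of the alkyne carries a benzene ring with an acetyl group para to it, C7 carries only its hydrogen, S2 carries a methyl group, and O3 sits on S2 and carries H3. Partner A is `[CH:7]#[C:4]c1ccc(C(C)=O)cc1`, which bears C4 and C7, and partner B is `C[S:2][OH:3]`, which bears S2, O3 and H3. Reading across the arrow, two bonds form, C7-H3 and C4-S2, and one breaks, O3-H3, while C7-C4 is drawn triple on the left and double on the right, and S2-O3 goes from single to double. The sulfur ends up on the ring-bearing carbon, and the hydrogen on the terminal carbon.

The step drawn here, read from left to right, is a syn addition of a sulfenic acid to an alkyne over five centres, giving the vinyl sulfoxide.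

That leaves some plain questions: do the two bonds to the moving hydrogen change in step, how far has each bond come at the saddle point, which partner gives electrons, and how high is the climb?

The optimised structure has lengths of 1.45 Å for C7-H3 and 2.40 Å for C4-S2 and 1.16 Å for O3-H3 at the transition state. The path ends with C7-H3 at 1.10 Å at the product end of the path and C4-S2 at 1.84 Å. To judge how far each bond has come, by bond order is meant the Wiberg bond order in the IAO basis, by charge the IAO charge, at B3LYP-D3(BJ)/def2-SVP. With that yardstick, on average the three forming and breaking bonds stand at 40% of their change in bond order at the transition state, and this is an early transition state. For the hydrogen on its way across, O3-H3 and C7-H3 are about equally far along at the transition state, and along the path O3-H3 and C7-H3 change together. As for the two new bonds, the bond order of C7-H3 at the transition state, 0.36, and that of C4-S2, 0.35, are about the same. Along the path the bonds change in one stage.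

Which way does charge run? Partner B has given up 0.17 e of charge at the transition state, and partner A has taken up 0.17 e of charge at the transition state. The gap from the HOMO of partner B to the LUMO of partner A at B3LYP-D3(BJ)/def2-SVP, 4.0 eV, is smaller than the gap from the HOMO of partner A to the LUMO of partner B at B3LYP-D3(BJ)/def2-SVP, 6.8 eV.

Now the height of the step. The setting, unless another is named: electronic energy, ωB97M-V/def2-TZVP//B3LYP-D3(BJ)/def2-SVP, the gas phase; a barrier is measured from the separated molecules. The calculation gives a 12.4 kcal/mol barrier in electronic energy above the separated molecules at ωB97M-V/def2-TZVP//B3LYP-D3(BJ)/def2-SVP in the gas phase. What does it cost to bend each partner into shape? In the calculation, the 18.4 kcal/mol of electronic energy to distort partner A, the 18.6 kcal/mol of electronic energy to distort partner B and the electronic interaction energy of -30.8 kcal/mol between them add up to the barrier of 6.2 kcal/mol in electronic energy above the separated molecules at B3LYP-D3(BJ)/def2-SVP in the gas phase. Where does the step end? It closes with a reaction energy of -31.4 kcal/mol in electronic energy between the separate, relaxed molecules of the two sides at ωB97M-V/def2-TZVP//B3LYP-D3(BJ)/def2-SVP in the gas phase.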